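Student: When the diazo ester meets the bromoalkyne, what happens along the way from two separate molecules to the ring?

Tutor: Let us start at the reactant end, where each molecule still has all the bonds it is drawn with. One partner is `COC(=O)[CH:3]=[N+:6]=[N-:9]`. Its carbon C3 carries a hydrogen and the methyl ester group, and it is drawn with a double bond to N6, which has a formal positive charge. N6 in turn is drawn with a double bond to the terminal N9, which has the formal negative charge. The other partner is `C[C:7]#[C:2]Br`, a triple bond between C7, which bears the methyl group, and C2, which bears the bromine.

Now look at the product, `COC(=O)[C@@H:3]1[N:6]=[N:9][C:2](Br)=[C:7]1C`. It holds a five-membered ring that runs through C3, N6, N9, C2 and C7. Reading the two drawings side by side gives the list of changes. C3-C7 forms, and N9-C2 forms. C3-N6 drops to a single bond. The alkyne bond C7-C2 is a double bond in the ring. The formal charges on the two nitrogen atoms are gone. The reacting atoms make a ring of five at the transition state.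

That leaves questions which the drawings cannot settle. Where on the path does the transition state lie? How high is it? How long are the two new bonds at different places along the way?

Two conventions are needed for the walk. For the energies, unless something else is named, an energy here is an electronic energy at B3LYP-D3(BJ)/def2-SVP in the gas phase, and a barrier is counted from the complex of the two partners. For the bonds, bond orders are Wiberg bond orders in the IAO basis.

As to the overall form of the path, the path runs in one stage. Look at the two gaps that must close, from C3 to C7 and from N9 to C2, on the way up: at 26% of the stretch of the path in which the bonds change the electronic energy at B3LYP-D3(BJ)/def2-SVP in the gas phase is 23.8 kcal/mol above the complex of the two partners, with C3-C7 at 2.38 Å (bond order 0.20), N9-C2 at 2.31 Å (0.20).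

Where is the top? In the calculation, the transition state comes at 32% of the stretch of the path in which the bonds change. By the same measure, judged by how far the bond changes have come, the transition state is early. The height of that saddle point comes out as a 24.4 kcal/mol barrier in electronic energy above the complex of the two partners at B3LYP-D3(BJ)/def2-SVP in the gas phase. A single-point energy on the same geometry gives a 26.3 kcal/mol barrier in electronic energy above the complex of the two partners at ωB97M-V/def2-TZVP//B3LYP-D3(BJ)/def2-SVP in the gas phase.

You may ask when each new bond reaches its midpoint. The computed path says that C3-C7 is half changed at 48% of the stretch of the path in which the bonds change, and that N9-C2 is half changed at 53% of that stretch.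

Past those midpoints, keep your eye on the same two distances and on the energy relative to where we began: at 73% of the stretch of the path in which the bonds change the electronic energy at B3LYP-D3(BJ)/def2-SVP in the gas phase is 2.8 kcal/mol below the complex of the two partners, with C3-C7 at 1.81 Å (bond order 0.80), N9-C2 at 1.82 Å (0.77).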